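Here is the step on the board, `FC(F)(F)O[c:3]1nc[cH:5][n:9][n:4]1.CC(C)[C:8]#[CH:1]>>CC(C)[c:8]1[cH:5]cn[c:3](OC(F)(F)F)[cH:1]1.[N:9]#[N:4]`: C3-C1 and C5-C8 have to form, and C3-N4 and N9-C5 have to break. The step drawn here, read from left to right, is a Diels-Alder reaction of a triazine or pyridazine with an alkyne in which dinitrogen leaves in the same kinetic step. From the saddle point the path followed at this level leads down to the aromatic ring and dinitrogen and passes the bicyclic adduct's geometry without stopping at a minimum. Now, who is who? Partner A is `FC(F)(F)O[c:3]1nc[cH:5][n:9][n:4]1`, which bears C3, N4, C5 and N9, and partner B is `[CH:1]#[C:8]C(C)C`, which bears C1 and C8.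

Read the substituents off the drawing. C3 carries the trifluoromethoxy group and stands next to N4, while C5 carries a hydrogen and stands next to N9. On the alkyne, C1 carries a hydrogen and C8 carries the isopropyl group. So the hydrogen-bearing end of the alkyne joins the carbon with the trifluoromethoxy group, and the isopropyl-bearing end joins C5. N4 and N9 are neighbours in the ring, and they leave as dinitrogen. Two questions are open. How close have the new partners come at the saddle point, and have the ring bonds to nitrogen started to give way?

Go to the transition state and you find C3-C1 at 2.12 Å and C5-C8 at 2.20 Å and C3-N4 at 1.38 Å and N9-C5 at 1.38 Å at the transition state. The ring you began with has C3-N4 measuring 1.33 Å at the reactant end of the path and N9-C5 measuring 1.33 Å.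

How far has each bond come? A word on conventions: charges are IAO charges and bond orders are Wiberg bond orders in the IAO basis, at B3LYP-D3(BJ)/def2-SVP. On the forming side, C3-C1 stands at 26% of its change in bond order at the transition state, and C5-C8 stands at 23% of its change in bond order. On the breaking side, C3-N4 stands at 15% of its change in bond order, and N9-C5 stands at 15% of its change in bond order. Do the pairs move as pairs? Along the path C3-C1 and C5-C8 change together, and along the path N9-C5 and C3-N4 change together. And between the pairs? Along the path C3-C1 changes before C3-N4, and along the path N9-C5 lags behind C5-C8. The path runs in two stages through a single transition state, with no minimum between them. Where does that put the saddle point? The four forming and breaking bonds have made 20% of their change in bond order on average at the transition state, and this is an early transition state.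

Which partner gives electrons? Take the orbitals: the gap from the HOMO of partner B to the LUMO of partner A at B3LYP-D3(BJ)/def2-SVP, 4.6 eV, is smaller than the gap from the HOMO of partner A to the LUMO of partner B at B3LYP-D3(BJ)/def2-SVP, 8.1 eV. Now the charge: partner B has given up 0.09 e of charge at the transition state, and partner A has taken up 0.09 e of charge at the transition state.

How high is the climb? For the energies, energies are given in electronic energy at ωB97M-V/def2-TZVP//B3LYP-D3(BJ)/def2-SVP in the gas phase and a barrier is counted from the complex of the two partners, unless something else is named. The calculation gives a 28.6 kcal/mol barrier above the complex of the two partners, in electronic energy at ωB97M-V/def2-TZVP//B3LYP-D3(BJ)/def2-SVP in the gas phase. What does it cost to bend each partner into shape? The electronic distortion energy of partner A at B3LYP-D3(BJ)/def2-SVP in the gas phase, 24.1 kcal/mol, is larger than that of partner B, 12.7 kcal/mol. Against that stands an electronic interaction energy of -17.4 kcal/mol between the two distorted partners at the transition state at B3LYP-D3(BJ)/def2-SVP in the gas phase.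

And where does it all finish? The step ends with a -99.1 kcal/mol reaction energy between the minima at the two ends of the path, in electronic energy at ωB97M-V/def2-TZVP//B3LYP-D3(BJ)/def2-SVP in the gas phase.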